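The bonds to make and break are read by their atom labels from the reaction as drawn: `O=[c:3]1[o:6][n:9][c:1](-[c:7]2ccc(-c3c(F)c(F)c(F)c(F)c3F)cc2)[o:8]1>>O=[C:3]=[O:6].Fc1c(F)c(F)c(-c2cc[c:7]([N:9]=[C:1]=[O:8])cc2)c(F)c1F`. The step drawn here, read from left to right, is a loss of carbon dioxide from a dioxazolone to an isocyanate (the Lossen type). One bond has to be made, C7-N9. Three have to be broken: C7-C1, N9-O6 and C3-O8. Two further bonds, C1-O8 and O6-C3, each rise to a double bond.

The starting molecule carries a five-membered ring, and its members run C3, O6, N9, C1, O8 and back to C3. C3 is a carbonyl carbon: it has a double bond to an oxygen outside the ring and single bonds to the ring oxygens O6 and O8. O6 is joined to N9 by a single bond, a link between nitrogen and oxygen inside the ring. N9 has a double bond to C1 and bears no other group. C1 holds O8 by a single bond and, outside the ring, bears an aryl group through C7.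

That aryl group is a benzene ring. C7 is one of its carbons, and the two ring carbons beside C7 each carry a hydrogen. Para to C7 stands a pentafluorophenyl ring, with fluorine on all five of its free positions.

With C7-C1 broken and C7-N9 formed, the aryl group that C1 bore in the starting molecule is bonded to N9. With N9-O6 and C3-O8 broken as well, the five-membered ring is gone and two molecules stand in its place. C3 now bears two double bonds, one to O6 and one to the oxygen it held outside the ring: this is carbon dioxide. N9 now bears the aryl group and its double bond to C1, and C1 bears a double bond to O8: this is the isocyanate.

Both barriers count from the reactant at its lowest located minimum, at B3LYP-D3(BJ)/def2-SVP, with geometries and harmonic frequencies of that level, as an ideal gas at 298.15 K and 1 atm; in this class one molecule passes through the saddle point. From electronic to Gibbs free energy a barrier adds three changes: zero-point energy, thermal enthalpy, and entropy times minus the temperature. In electronic energy 42.4 kcal/mol, in free energy 37.9 kcal/mol: this reaction's correction comes to -4.5 kcal/mol. One molecule keeps its translation and nearly all its rotation: the entropy term alone comes to -2.0 kcal/mol. Four in five of 233 counted reactions of the class show a correction from -4.8 kcal/mol to -3.7 kcal/mol, median -4.2 kcal/mol; here it lies inside that range. A margin of 0.6 kcal/mol around the electronic barrier less 4.2 kcal/mol took in at least four in five of these reactions: keep it for a further reaction. 42.4 kcal/mol less 4.2 kcal/mol leaves 38.2 kcal/mol; computed: 37.9 kcal/mol; the gap, 0.3 kcal/mol, lies inside the margin.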